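Exam question: in the reaction `N#Cc1ccc([C:8]2=[CH:2][CH2:9][O:4][S@:5](=O)[CH2:6]2)cc1>>N#Cc1ccc([C:8]([CH:2]=[CH2:9])=[CH2:6])cc1.O=[S:5]=[O:4]`, which bonds change, how high is the barrier, and where on the path does the transition state lie?

At the reactant end of the path the molecule is `N#Cc1ccc([C:8]2=[CH:2][CH2:9][O:4][S@:5](=O)[CH2:6]2)cc1`, and every bond of its ring is still in place. The ring runs C8, C2, C9, O4, S5, C6 and back to C8, six atoms in all. C8 and C2 share the ring's carbon-carbon double bond. C8 also carries the para-cyanophenyl group, a benzene ring with the cyano group opposite the point of attachment. S5 carries a second oxygen outside the ring, so sulfur is bonded to O4, to that oxygen and to C6. C9 and C6 are both methylene carbons.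

On the product side stand the diene `[CH2:9]=[CH:2][C:8](=[CH2:6])c1ccc(C#N)cc1` and sulfur dioxide `O=[S:5]=[O:4]`. Reading the two sides against each other, two bonds break: C6-S5 and C9-O4. Those two cuts free S5 with both its oxygens as one small molecule, and they leave a chain of four carbons, C6, C8, C2 and C9. In that chain C8-C2 drops to a single bond, while C6-C8 and C2-C9 each rise to a double bond. O4-S5 rises to a double bond as well.

As drawn, from left to right, this step is a retro-hetero-Diels-Alder loss of sulfur dioxide from a sultine to a diene.

To follow these bonds along the path, two conventions are needed. Barriers are counted from the minimum at the reactant end of the path; unless something else is named they are given in electronic energy, in the gas phase, at B3LYP-D3(BJ)/def2-SVP. By bond order is meant the Wiberg bond order in the IAO basis, by charge the IAO charge. Along the path the bonds change in one stage.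

The bonds to look at on the climb are C6-S5 and C9-O4. At 24% of the stretch of the path in which the bonds change the electronic energy at B3LYP-D3(BJ)/def2-SVP in the gas phase is 9.5 kcal/mol above the minimum at the reactant end of the path, with C6-S5 at 2.05 Å (bond order 0.68), C9-O4 at 1.63 Å (0.78).

Where does the transition state lie? The transition state lies at 51% of the stretch of the path in which the bonds change.

How high is the barrier? In the calculation the climb comes out as a barrier of 19.0 kcal/mol in electronic energy above the minimum at the reactant end of the path at B3LYP-D3(BJ)/def2-SVP in the gas phase. Beside it stands a barrier of 23.3 kcal/mol in electronic energy above the minimum at the reactant end of the path at ωB97M-V/def2-TZVP//B3LYP-D3(BJ)/def2-SVP in the gas phase.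

How far have the two breaking bonds come at the transition state? The two breaking bonds have made 58% of their change in bond order at the transition state, on average: by that measure (under 40% early, over 60% late) it is central; where it lies on the way, in per cent of the stretch, is another measure.

The atoms to read at that point are again C6 and S5, and C9 and O4. At 51% of the stretch of the path in which the bonds change the electronic energy at B3LYP-D3(BJ)/def2-SVP in the gas phase is 19.0 kcal/mol above the minimum at the reactant end of the path, with C6-S5 at 2.22 Å (bond order 0.44), C9-O4 at 2.01 Å (0.37).

At 51% of that stretch the path is not yet at its end: the energy there lies 9.3 kcal/mol above the minimum at the product end of the path. The calculation gives a 9.7 kcal/mol reaction energy in electronic energy between the minima at the two ends of the path at B3LYP-D3(BJ)/def2-SVP in the gas phase.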